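What must be known before any energy is quoted? The drawing comes at the start: `[cH:9]1[cH:11][n:8][n:4][cH:2][n:5]1.C1[CH:10]=[CH:1]1>>C1[C@H:10]2[C@H:11]3[CH:9]=[N:5][C@H:2]([N:4]=[N:8]3)[C@@H:1]12`. Hydrogen is the only group on any ring carbon of the left-hand molecule. C11 has N8 and C9 as neighbours, and C2 stands between N4 and N5. In the second molecule, C10 and C1 each carry one hydrogen, and a methylene closes their three-membered ring. Which bonds have to change? Two bonds form, C11-C10 and C2-C1. C10-C1 drops to a single bond. N8-N4 rises to a double bond. C9-N5 rises to a double bond. As drawn, from left to right, this step is a Diels-Alder reaction of an azine with an alkene or allene.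

What would one expect from these structures alone? The forecaster reasoned that the six-membered ring must give up its special stabilisation, and that this should raise the barrier. The small ring was thought to gain a great deal as its double bond became single. The forecaster argued that the ring nitrogens would lower the accepting orbital, and that this should ease the addition. The forecaster concluded that the gain in the small ring should outweigh the loss in the large one, and that the addition should release energy.

How high is the climb, and measured in what? What follows is electronic energy at ωB97M-V/def2-TZVP on geometries from B3LYP-D3(BJ)/def2-SVP in the gas phase, with each barrier counted from the separated molecules, wherever nothing else is named. The calculation finds a barrier of 10.6 kcal/mol in electronic energy above the separated molecules at ωB97M-V/def2-TZVP//B3LYP-D3(BJ)/def2-SVP in the gas phase. The blind forecast of 17.0 kcal/mol for the barrier in electronic energy above the separated molecules at ωB97M-V/def2-TZVP//B3LYP-D3(BJ)/def2-SVP in the gas phase proved 6.4 kcal/mol too high.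

Is a bare electronic energy enough? With zero-point energy counted, the saddle point stands at a barrier of 12.3 kcal/mol in electronic energy with zero-point energy above the separated molecules at ωB97M-V/def2-TZVP//B3LYP-D3(BJ)/def2-SVP in the gas phase. The enthalpy of activation is the heat content of the saddle point minus that of the separated molecules, with thermal motion included. For this quantity the computed value is a barrier of 11.3 kcal/mol in enthalpy above the separated molecules at ωB97M-V/def2-TZVP//B3LYP-D3(BJ)/def2-SVP in the gas phase. The barrier, counted from the separated molecules, moves by 0.7 kcal/mol when enthalpy takes the place of electronic energy at B3LYP-D3(BJ)/def2-SVP in the gas phase: the two values count as about the same.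

What does free energy say? The answer is a barrier of 24.6 kcal/mol in free energy (harmonic, 1 atm) above the separated molecules at ωB97M-V/def2-TZVP//B3LYP-D3(BJ)/def2-SVP in the gas phase. The barrier, counted from the separated molecules, rises by 14.0 kcal/mol when free energy (harmonic, 1 atm) takes the place of electronic energy at B3LYP-D3(BJ)/def2-SVP in the gas phase. Do the low modes need separate care? Treating them differently yields a barrier of 24.6 kcal/mol in free energy (low modes after Grimme, 1 atm) above the separated molecules at ωB97M-V/def2-TZVP//B3LYP-D3(BJ)/def2-SVP in the gas phase. And the standard state? The harmonic treatment now comes to a barrier of 22.7 kcal/mol in free energy (harmonic, 1 M) above the separated molecules at ωB97M-V/def2-TZVP//B3LYP-D3(BJ)/def2-SVP in the gas phase. With the low-mode treatment, the figure is a barrier of 22.7 kcal/mol in free energy (low modes after Grimme, 1 M) above the separated molecules at ωB97M-V/def2-TZVP//B3LYP-D3(BJ)/def2-SVP in the gas phase.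

One doubt remains: how much hangs on the method? Across the methods, the barrier in electronic energy above the separated molecules in the gas phase, always with the saddle point and the minima on both sides as optimised at B3LYP-D3(BJ)/def2-SVP, comes to 7.2 kcal/mol at B3LYP-D3(BJ)/def2-SVP, 8.5 kcal/mol at M06-2X/6-311+G(d,p), 10.2 kcal/mol at M06-2X/def2-TZVP and 10.6 kcal/mol at ωB97M-V/def2-TZVP. Measured against the method of the geometries, in electronic energy in the gas phase, the change from B3LYP-D3(BJ)/def2-SVP to M06-2X/6-311+G(d,p)//B3LYP-D3(BJ)/def2-SVP raises the barrier, counted from the separated molecules, by 1.3 kcal/mol. The larger basis gives the second comparison: in electronic energy in the gas phase, the change from B3LYP-D3(BJ)/def2-SVP to M06-2X/def2-TZVP//B3LYP-D3(BJ)/def2-SVP raises the barrier, counted from the separated molecules, by 3.0 kcal/mol.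

Where does the step lead? The path ends with a -39.0 kcal/mol reaction energy in electronic energy between the minima at the two ends of the path at ωB97M-V/def2-TZVP//B3LYP-D3(BJ)/def2-SVP in the gas phase. The geometry's method gives a -34.0 kcal/mol reaction energy in electronic energy between the minima at the two ends of the path at B3LYP-D3(BJ)/def2-SVP in the gas phase. The separated species show a -42.7 kcal/mol reaction energy in electronic energy between the separate, relaxed molecules of the two sides at ωB97M-V/def2-TZVP//B3LYP-D3(BJ)/def2-SVP in the gas phase. The blind forecast of -30.0 kcal/mol for the reaction energy in electronic energy between the separate, relaxed molecules of the two sides at ωB97M-V/def2-TZVP//B3LYP-D3(BJ)/def2-SVP in the gas phase proved 12.7 kcal/mol too high.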